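In `Clc1cccc([C:4]2=[CH:5][C:3](=[O:10])[C:9](=[O:6])[O:1]2)c1>>Clc1cccc([C:4]([CH:5]=[C:3]=[O:10])=[O:1])c1.[C-:9]#[O+:6]`, a meta-chlorophenyl group sits on C4, O1 and C5 are the two ring neighbours of C4, and the carbonyl oxygens O10 and O6 sit on the adjacent carbons C3 and C9. The step drawn here, read from left to right, is a loss of carbon monoxide from a furan-2,3-dione to an alpha-oxoketene. The reactant is a five-membered ring of O1, C4, C5, C3 and C9, with a carbon-carbon double bond between C4 and C5 and a single hydrogen on C5. Two bonds break, O1-C9 and C9-C3, and they are the two ring bonds at C9, which departs with O6 and opens the ring to a chain. In the organic product, `[O:10]=[C:3]=[CH:5][C:4](=[O:1])c1cccc(Cl)c1`, O1-C4 rises to a double bond, which makes C4 a ketone carbon bearing the aryl group. C5-C4 drops to a single bond, and C3-C5 rises to a double bond, which places C3 at the centre of the ketene unit, between C5 and O10. The second product, `[C-:9]#[O+:6]`, holds C9 and O6 joined by a triple bond, with a negative formal charge on C9 and a positive one on O6. The zero of every barrier is the reactant at its lowest located minimum; every structure stays as optimised in the gas phase; a solvent model changes the energy alone; all barriers rest on electronic energies from B3LYP-D3(BJ)/def2-SVP. This step's barrier stands at 28.0 kcal/mol in the gas phase and at 29.8 kcal/mol in a conductor-like polarizable continuum model of toluene, and the shift is +1.8 kcal/mol. Across the 368 steps counted in this class, the shifts centre on a median of +1.7 kcal/mol, with eight of ten inside +0.9 kcal/mol to +2.0 kcal/mol; this step, itself counted, lies within that span. For a further step that belongs to this class, add 1.7 kcal/mol to the value in the gas phase, and the result estimates that step's barrier in the conductor-like model of toluene, plus or minus 0.8 kcal/mol, the span's greatest distance from the median; no error of a continuum model is in that margin, only the spread of the shift. Worked through for this step, 28.0 kcal/mol plus 1.7 kcal/mol equals 29.7 kcal/mol; computed in the conductor-like model of toluene, the barrier is 29.8 kcal/mol, a distance of 0.1 kcal/mol, inside the margin; without the 1.7 kcal/mol of the rule the gap is 1.8 kcal/mol.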